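`N#CC[C:7]#[N+:9][S-:3].C1CC[C:4](=[O:5])C1`

Notes to self: one saddle point, several numbers called the barrier, all of them correct.

Start with the drawn groups. C7 carries a methylene group that bears a cyano group. C7 is triple-bonded to N9, which has a formal plus charge and carries S3 with a formal minus charge. In the other partner, C4 is a carbonyl carbon with O5 on it and a ring methylene group on either side. That partner is a five-membered ring ketone.

The step as drawn: `N#CC[C:7]#[N+:9][S-:3].C1CC[C:4](=[O:5])C1>>N#CC[C:7]1=[N:9][S:3][O:5][C:4]12CCCC2`.

Two bonds form, C7-C4 and S3-O5, while C4-O5 drops to a single bond and C7-N9 drops to a double bond. The product holds two five-membered rings that share one carbon. The atoms C7, N9, S3, O5 and C4 make up the new ring.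

The step drawn here, read from left to right, is a 1,3-dipolar cycloaddition of a nitrile sulfide to a carbonyl group. This way round is computed here as a rival to the other one; whether partners of these two kinds take it in an experiment is not said here.

What I need to pin down: how high is the barrier, from which zero is it counted, and how far does the number move when level and medium change?

The level is ωB97M-V/def2-TZVP//B3LYP-D3(BJ)/def2-SVP in the gas phase and the energies are given in electronic energy, unless something else is named; a barrier is counted from the separated molecules. Read that way, the step faces a barrier of 21.3 kcal/mol in electronic energy above the separated molecules at ωB97M-V/def2-TZVP//B3LYP-D3(BJ)/def2-SVP in the gas phase.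

Now the starting point of the count. The two partners also form a complex, and that minimum at the reactant end of the path is a second zero. Counted from it, the step faces a barrier of 32.6 kcal/mol in electronic energy above the complex of the two partners at ωB97M-V/def2-TZVP//B3LYP-D3(BJ)/def2-SVP in the gas phase.

How far apart do the two zeros lie on the geometry's own level? Counted from the complex of the two partners the barrier in electronic energy at B3LYP-D3(BJ)/def2-SVP in the gas phase is 13.4 kcal/mol higher than counted from the separated molecules. One caution: in a basis of this size each partner borrows the other's basis functions once the two are close, which lowers the complex and the transition state by a few kcal/mol against the separated molecules (basis-set superposition).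

Next comes the level of theory, the second thing to keep straight when quoting a barrier.

Side by side, on the geometries optimised at B3LYP-D3(BJ)/def2-SVP, the saddle point's and those of the minima on both sides, the barrier in electronic energy above the separated molecules in the gas phase comes to 16.9 kcal/mol at B3LYP-D3(BJ)/def2-SVP, 26.3 kcal/mol at B3LYP/6-31G(d), 23.8 kcal/mol at M06-2X/def2-TZVP, 18.2 kcal/mol at PBE0-D3(BJ)/def2-TZVP and 21.3 kcal/mol at ωB97M-V/def2-TZVP.

What does each swap do, one at a time? Taking them in turn, set against B3LYP-D3(BJ)/def2-SVP, B3LYP/6-31G(d)//B3LYP-D3(BJ)/def2-SVP raises the barrier, counted from the separated molecules, by 9.4 kcal/mol, both in electronic energy in the gas phase. Next, set against B3LYP-D3(BJ)/def2-SVP, M06-2X/def2-TZVP//B3LYP-D3(BJ)/def2-SVP raises the barrier, counted from the separated molecules, by 6.9 kcal/mol, both in electronic energy in the gas phase. Then, set against B3LYP-D3(BJ)/def2-SVP, PBE0-D3(BJ)/def2-TZVP//B3LYP-D3(BJ)/def2-SVP raises the barrier, counted from the separated molecules, by 1.3 kcal/mol, both in electronic energy in the gas phase.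

The continuum media come last, one solvent and then the other. First, going from the gas phase to a conductor-like polarizable continuum model of toluene at B3LYP-D3(BJ)/def2-SVP, in electronic energy, raises the barrier, counted from the separated molecules, by 2.5 kcal/mol. Next, going from the gas phase to the SMD (solvation model based on density) continuum model of toluene at B3LYP-D3(BJ)/def2-SVP, in electronic energy, raises the barrier, counted from the separated molecules, by 4.6 kcal/mol. Then, going from the gas phase to a conductor-like polarizable continuum model of acetonitrile at B3LYP-D3(BJ)/def2-SVP, in electronic energy, raises the barrier, counted from the separated molecules, by 4.7 kcal/mol. And going from the gas phase to the SMD (solvation model based on density) continuum model of acetonitrile at B3LYP-D3(BJ)/def2-SVP, in electronic energy, raises the barrier, counted from the separated molecules, by 5.9 kcal/mol.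

Where does the step lead, once the new ring is closed?

The path ends with a -3.9 kcal/mol reaction energy in electronic energy between the minima at the two ends of the path at B3LYP-D3(BJ)/def2-SVP in the gas phase.

It also ends with a -17.2 kcal/mol reaction energy in electronic energy between the minima at the two ends of the path at ωB97M-V/def2-TZVP//B3LYP-D3(BJ)/def2-SVP in the gas phase.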